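As drawn, `FC(F)(F)[C:7]([CH:6]=[CH2:9])=[O:5].C1C[CH:8]=[CH:3]1>>FC(F)(F)[C:7]1=[CH:6][CH2:9][C@@H:3]2CC[C@@H:8]2[O:5]1` places a trifluoromethyl group on C7, the carbonyl carbon that also bears O5 and C6. The step drawn here, read from left to right, is a hetero-Diels-Alder reaction of a heterodiene with an alkene. The heterodiene `[CH2:9]=[CH:6][C:7](=[O:5])C(F)(F)F` is a vinyl ketone: the carbon-oxygen double bond C7-O5 is joined through the single bond C6-C7 to the carbon-carbon double bond C9-C6, where C6 bears one hydrogen and C9 is a methylene end. The alkene `[CH:8]1=[CH:3]CC1` is cyclobutene, a four-membered ring whose double bond C3-C8 has one hydrogen on each carbon and whose other two ring atoms are methylene groups. Two bonds form: C9-C3 joins the methylene end of the heterodiene to one alkene carbon, and O5-C8 joins the carbonyl oxygen to the other. C7-O5, C9-C6 and C3-C8 each drop to a single bond, and C6-C7 rises to a double bond. At the saddle point the reacting atoms form a ring of six atoms, and the transition state is exo. In the product `FC(F)(F)[C:7]1=[CH:6][CH2:9][C@@H:3]2CC[C@@H:8]2[O:5]1`, a new six-membered ring with O5 as its oxygen shares C3-C8 with the four-membered ring, and C3 and C8 each bear one hydrogen. Measured from the separated molecules, the two barriers share one level, B3LYP-D3(BJ)/def2-SVP in the gas phase, which also gave geometries and harmonic frequencies; in this class two molecules meet at the saddle point. Vibrations keep half a quantum each even at absolute zero: the zero-point energy; its change on the way to the saddle point goes into the barrier. This step's barrier is 9.9 kcal/mol in electronic energy and 11.7 kcal/mol with zero-point energy: a correction of +1.8 kcal/mol. Over 153 counted steps of the class: a median correction of +1.7 kcal/mol, +1.4 kcal/mol to +2.0 kcal/mol for four in five; this step's correction lies inside that range. For a further step of the class: its electronic barrier plus 1.7 kcal/mol, margin 0.3 kcal/mol: enough in at least four of five counted steps. The rule's answer for this step is 11.6 kcal/mol, the calculated barrier 11.7 kcal/mol; they part by 0.1 kcal/mol: inside the margin.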